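`Cc1c([C:1](C)=[O:7])cnc2c(C(=O)Nc3ccccc3)cnn12.[MnH:5]<-1<-2(<-[C-]#[O+])(<-[P:3](C)(C)CC[NH:4]2CC[P:6]1(C)C)<-[C-]#[O+]`

The fused ring system of the ketone, with its ring methyl and its phenyl amide group, passes through this step unchanged, and P3, N4 and P6 stay on Mn5 on both sides of it. The step reads: `Cc1c([C:1](C)=[O:7])cnc2c(C(=O)Nc3ccccc3)cnn12.[MnH:5]<-1<-2(<-[C-]#[O+])(<-[P:3](C)(C)CC[NH:4]2CC[P:6]1(C)C)<-[C-]#[O+]>>Cc1c([C@H:1](C)[O-:7])cnc2c(C(=O)Nc3ccccc3)cnn12.[Mn+:5]<-1<-2(<-[C-]#[O+])(<-[C-]#[O+])<-[NH:4](CC[P:6]2(C)C)CC[P:3]1(C)C`. What happens here is the shift of a hydride from a pincer complex of manganese to a carbonyl group, as far as the ion pair. An arrow in the drawing is a bond whose two electrons come from the ligand. The two molecules make up one complex at the start, and at the start Mn5 bears two carbon monoxide ligands and an amine pincer with two dimethylphosphino arms. The same metal also carries H5, while H4 sits on N4 and C1 bears O7, a methyl group and the fused ring. The neural network potential OrbMol v2 gave both geometries and energies. The complex was treated as a singlet at all three points. In the drawing C1-H5 forms, and Mn5-H5 breaks.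

The forecaster had the structures, the type of step, the method and a remark on the start, but no number. The forecaster judged the metal centre electron-rich, with two phosphine arms and a neutral amine around it, and it reasoned that the carbon monoxide ligand across from H5 weakened the bond to the metal and made H5 quite hydridic. It judged that the small methyl groups on phosphorus left the approach to the metal open, even though the carbonyl ligands withdrew some density. It expected the electron-poor fused ring with its several nitrogens to stabilise the developing alkoxide, and it reasoned that the neighbouring ring methyl helped by turning the carbonyl partly out of conjugation, at some steric cost at C1. The forecaster took charge separation in the gas phase as the main penalty, with a neutral pair becoming a cation and an alkoxide, and it reasoned that H4 offset this by holding on to O7 and keeping the pair together. It expected a moderate barrier and an end that was uphill or level, which placed the saddle point somewhat late. It further expected the bond from Mn5 to H5 to be well stretched there, while the bond from C1 to H5 remained long.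

OrbMol v2 imitates ωB97M-V/def2-TZVPD, and a small network trained at that level on similar steps corrected its electronic energies. Zero-point energy is not part of the electronic energies, while a hydrogen moves in this step. Barriers are counted from the starting form, as gas-phase electronic energy. A 6.2 kcal/mol barrier stands between the start and the saddle point. The start is one located arrangement of the partners, in one conformer, which need not be the lowest. The guess for the barrier, 14.0 kcal/mol, proved 7.8 kcal/mol too high. The end lies at 0.9 kcal/mol against the start, which counts as level.

Bond lengths at the start and the end are left out, as too few were checked. At the saddle point C1-H5 comes to 1.67 Å, and for C1-H5 in the transition state the forecast was 1.55 Å, 0.12 Å too short. Mn5-H5 is 1.73 Å at the saddle point, and the guess for Mn5-H5 at the saddle, 1.77 Å, lay 0.04 Å too long. The angle Mn5-H5-C1 measures 152° at the saddle. O7-C1 is 1.24 Å in the transition state. The pincer stays in place around the metal: Mn5-N4 measures 2.14 Å in the transition state, and Mn5-P3 is 2.27 Å at the saddle point. At the transition state Mn5-P6 comes to 2.24 Å. Between the pincer and the ketone, at the saddle point N4-H4 measures 1.03 Å, and O7···H4 is 1.80 Å at the transition state. In the drawn end C1 is a stereocentre bearing the former H5, Mn5 carries the positive charge and O7 the negative one. The step ends at an ion pair, in which O7 is held by H4 on N4, and it is not drawn, but at the end H5 is still held by Mn5 as well.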